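Notes to self on one cycloaddition, forecast against calculation. What the forecaster could see: the two drawn reactants, the product, the list of bonds that change, and the level and medium that were asked about. What it could not see: any geometry, any energy, any bond order. The reaction as drawn is `[CH:1]#[N+:5][NH-:3].COC[C:6]#[CH:7]>>COC[c:6]1[nH:3][n:5][cH:1][cH:7]1`. To fix the names, partner A is `[CH:1]#[N+:5][NH-:3]`, which bears C1, N3 and N5, and partner B is `[CH:7]#[C:6]COC`, which bears C6 and C7. Reading the drawing only: C1-C7 forms and N3-C6 forms, and the product `COC[c:6]1[cH:7][cH:1][n:5][nH:3]1` has a ring of five atoms, with the methoxymethyl group on C6 and the hydrogen-bearing nitrogen N3 next to it. C7 is the terminal alkyne carbon and carries just a hydrogen.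

Now the reasoning from the structures alone. The forecaster reasoned that a ring product made out of two pi systems should lie very low in free energy. From that it expected an early transition state, with both new bonds still long there. For the barrier, the forecaster thought that the electronic part would be small, and that the cost of bringing two separate molecules together would have to be paid on top of it in free energy. For the two lengths, the forecaster argued that the dipole carbon should have the larger orbital coefficient and that the terminal alkyne carbon should be the more open one. On those grounds it expected the carbon-carbon contact to be the shorter of the two and the nitrogen-carbon contact the longer.

On to the optimised saddle point, geometry before energy. The reacting atoms C1, N5, N3, C6 and C7 make up a ring of five atoms there, and the path runs in one stage. The vibrational check on this structure shows a single imaginary frequency of 388i cm-1. At the carbon end, the optimised structure has a C1-C7 distance of 2.30 Å at the transition state. The forecast of 2.22 Å for C1-C7 was 0.08 Å too short, which counts as a hit. For scale, the same pair of atoms ends up with a C1-C7 distance of 1.42 Å at the product end of the path. At the nitrogen end, the saddle point shows an N3-C6 distance of 2.47 Å at the transition state. Regarding this second contact, the forecast of 2.42 Å for N3-C6 was 0.05 Å too short, which counts as a hit. In the finished ring the path arrives at an N3-C6 distance of 1.36 Å at the product end of the path.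

Next question: how far has the bonding come at that point? A convention to note down before any of these values: bond orders are Wiberg bond orders in the IAO basis and charges are IAO charges, at B3LYP-D3(BJ)/def2-SVP. For the two new bonds, C1-C7 has made 17% of its change in bond order at the transition state, and N3-C6 has made 13% of its change in bond order. Pooled over both, on average the two forming bonds stand at 15% of their change in bond order. The alkyne bond still appears as C7-C6 with a bond order of 2.64, and the dipole keeps C1-N5 with a bond order of 2.13. As to where the saddle point sits on the way from reactants to product: the blind forecast that the transition state would be early holds: the transition state is early.

Charge movement between the two molecules is worth one line in these notes: partner A has given up 0.03 e of charge at the transition state.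

Energies come at the end. The convention for all of them: what follows is free energy (harmonic, 1 M) at ωB97M-V/def2-TZVP on geometries from B3LYP-D3(BJ)/def2-SVP in the gas phase wherever nothing else is named, with each barrier counted from the separated molecules. The split into bending the partners and letting them interact is stated by the calculation itself: the 9.8 kcal/mol of electronic energy to distort partner A, the 4.8 kcal/mol of electronic energy to distort partner B and the electronic interaction energy of -10.2 kcal/mol between them add up to the barrier of 4.4 kcal/mol in electronic energy above the separated molecules at B3LYP-D3(BJ)/def2-SVP in the gas phase. Between the two distortion terms, the electronic distortion energy of partner A at B3LYP-D3(BJ)/def2-SVP in the gas phase, 9.8 kcal/mol, is larger than that of partner B, 4.8 kcal/mol. The thermodynamic side of the step is a -95.9 kcal/mol reaction energy in free energy (harmonic, 1 M) between the separate, relaxed molecules of the two sides at ωB97M-V/def2-TZVP//B3LYP-D3(BJ)/def2-SVP in the gas phase. For the quantity that was asked for, the calculation gives a barrier in free energy (harmonic, 1 M) above the separated molecules at ωB97M-V/def2-TZVP//B3LYP-D3(BJ)/def2-SVP in the gas phase that comes to 17.7 kcal/mol. On that number, the blind forecast of 18.0 kcal/mol for the barrier in free energy (harmonic, 1 M) above the separated molecules at ωB97M-V/def2-TZVP//B3LYP-D3(BJ)/def2-SVP in the gas phase was 0.3 kcal/mol too high, which counts as a hit.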